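Let us start with what stands on the board, `N#Cc1ccc(/[CH:8]=[CH:3]\[O:4][CH2:5][CH:9]=[CH2:6])cc1`. C8 carries the aryl ring, and that ring has a cyano group at the position opposite C8. C8 is double-bonded to C3, and C3 is bonded to O4. On the other side of O4 sits the methylene carbon C5, then C9, then the terminal methylene C6. We have six atoms in a chain, with a double bond at each end and the oxygen in the middle.

Now the product, `N#Cc1ccc([C@H:8]([CH2:6][CH:9]=[CH2:5])[CH:3]=[O:4])cc1`. Reading one drawing against the other, C8-C6 forms and O4-C5 breaks. C3-O4 rises to a double bond, which gives the aldehyde. C5-C9 rises to a double bond as well. C8-C3 drops to a single bond, and C9-C6 drops to a single bond. C8 ends up bearing four different groups: the aryl ring, the aldehyde carbon, the allyl chain and a hydrogen.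

At the saddle point the reacting atoms form a ring of six atoms, and the optimised structure has it as a chair. The saddle point and the minima on both sides are optimised at B3LYP-D3(BJ)/def2-SVP, and every other level we look at is a single point on those geometries.

How high is the climb, and what does the step give back? We fix our convention before any energy goes on the board: barriers are counted from the reactant at its lowest located minimum; unless something else is named they are given in electronic energy, in the gas phase, at B3LYP-D3(BJ)/def2-SVP. For the climb, the calculation finds a barrier in electronic energy above the reactant at its lowest located minimum at B3LYP-D3(BJ)/def2-SVP in the gas phase that comes to 25.7 kcal/mol. Across the whole step we get a reaction energy in electronic energy between the separate, relaxed molecules of the two sides at B3LYP-D3(BJ)/def2-SVP in the gas phase that comes to -11.4 kcal/mol.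

What happens to these values when we keep the geometries and change only the basis set? The single points return a barrier in electronic energy above the reactant at its lowest located minimum at B3LYP-D3(BJ)/def2-TZVP//B3LYP-D3(BJ)/def2-SVP in the gas phase that comes to 24.8 kcal/mol. Set against the geometry's own level, going from B3LYP-D3(BJ)/def2-SVP to B3LYP-D3(BJ)/def2-TZVP//B3LYP-D3(BJ)/def2-SVP, in electronic energy in the gas phase, moves the barrier, counted from the reactant at its lowest located minimum, by 0.9 kcal/mol, which counts as about the same. Beside it we write a reaction energy in electronic energy between the separate, relaxed molecules of the two sides at B3LYP-D3(BJ)/def2-TZVP//B3LYP-D3(BJ)/def2-SVP in the gas phase that comes to -11.1 kcal/mol.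

And with the other functional in that same basis set? Here we obtain a barrier in electronic energy above the reactant at its lowest located minimum at PBE0-D3(BJ)/def2-TZVP//B3LYP-D3(BJ)/def2-SVP in the gas phase that comes to 28.4 kcal/mol, and for the step as a whole a reaction energy in electronic energy between the separate, relaxed molecules of the two sides at PBE0-D3(BJ)/def2-TZVP//B3LYP-D3(BJ)/def2-SVP in the gas phase that comes to -12.1 kcal/mol. For the last entry on the board, going from B3LYP-D3(BJ)/def2-SVP to PBE0-D3(BJ)/def2-TZVP//B3LYP-D3(BJ)/def2-SVP, in electronic energy in the gas phase, raises the barrier, counted from the reactant at its lowest located minimum, by 2.6 kcal/mol.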